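`C[C@:2]12C[C@@H](C=O)[C@H:1]([CH:4]=[N:8]1)[N:7]=[N:9]2`

The bonds to be made and broken, C2-N9 and N7-C1 among them, are read off `C[C@:2]12C[C@@H](C=O)[C@H:1]([CH:4]=[N:8]1)[N:7]=[N:9]2>>C[C:2]1=[N:8][CH:4]=[CH:1][C@H](C=O)C1.[N:7]#[N:9]`. As drawn, from left to right, this step is a retro-Diels-Alder loss of dinitrogen from the bicyclic adduct of an azine and an alkene. The reactant has C2 and C1 as its bridgeheads, joined by three bridges of two atoms each. One bridge is N9 and N7, double-bonded to each other; one is N8 and C4, also double-bonded to each other; the third is a methylene group on C2 and a ring carbon on C1 that bears the aldehyde group. C2 carries a methyl group, and C1 and C4 carry one hydrogen each. C2-N9 breaks and N7-C1 breaks. The pair N9 and N7 is then a separate molecule, dinitrogen, and N9-N7 rises to a triple bond. No pair of atoms that is unbonded on the reactant side is bonded on the product side: the new bonds are multiple bonds between atoms already joined. C2-N8 rises to a double bond and C1-C4 rises to a double bond, while C4-N8 drops to a single bond. The other product is a single ring of six atoms, one of them nitrogen, with N8 bonded to both C2 and C4. Both levels are run on one set of geometries, from B3LYP-D3(BJ)/def2-SVP; all energies are electronic energies in the gas phase; reaction energies are differences between the separate, relaxed molecules of the two sides. From B3LYP-D3(BJ)/def2-SVP to ωB97M-V/def2-TZVP this step's reaction energy goes from -33.8 kcal/mol to -36.9 kcal/mol; that is a shift of -3.1 kcal/mol. Among the 538 steps counted for this class, the same change of level shifts the reaction energy by -3.1 kcal/mol in the median, by -3.6 kcal/mol to -2.4 kcal/mol in eight of ten; this step is among those counted and lies inside that span. On a further step of the class, its reaction energy at B3LYP-D3(BJ)/def2-SVP less 3.1 kcal/mol stands for the one at ωB97M-V/def2-TZVP, give or take 0.7 kcal/mol (how far the span above reaches from its median); it is the shift's spread that the margin measures: how near either level comes to the true value is another matter. Worked on this step, -33.8 kcal/mol less 3.1 kcal/mol makes -36.9 kcal/mol: the value at ωB97M-V/def2-TZVP, to the tenth.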